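Separated charges should be very costly in the gas phase: that was the forecaster's first thought on seeing these structures. The reaction as drawn is `FC(F)(F)CO[C@]([NH2+:6]CCC)([C@@H]([C@H](C(=O)O)N)CSC(CC)=O)[O-:5].[nH:9]1[c:4](cccc1)=[O:8]>>C(CC)(SC[C@@H]([C@@](OCC(F)(F)F)([OH:5])[NH:6]CCC)[C@@H](N)C(O)=O)=O.[OH:8][c:4]1[n:9]cccc1`. In kind, the step is a proton relay by way of 2-pyridone that turns a zwitterionic tetrahedral adduct into the neutral form.

In the reactants O5 bears the negative charge and N6 the positive one, and N6 holds H6. The pyridone holds H9 on N9, and its carbonyl oxygen O8 is joined to C4. In the products O5-H9 and H6-O8 are new bonds, while N6-H6 and N9-H9 are lost. Two bonds form, two break, and the two molecules trade hydrogens.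

The forecaster reasoned that removing the charges should release a great deal of energy. O5 should remain a very strong base next to an acidic ammonium. The forecaster argued that this driving force and the near absence of heavy-atom motion should keep the barrier down. The forecaster expected H9 to move first and to sit largely on O5 at the transition state. That new bond should be somewhat stretched. The ring would then briefly take on pyridonate character, and O8 would become basic enough to pull H6 off N6. The forecaster reasoned that the motion of H6 should govern the transition state, with N6-H6 noticeably stretched.

Now the calculation. The neural network potential OrbMol v2 yielded the energies and structures. Barriers start from the path's first minimum, as gas-phase electronic energy; in that minimum the molecules lie together as one complex.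

What does the whole step give in energy? The step comes out with a reaction energy of -0.3 kcal/mol, from the first minimum to the last, where the products lie together as one complex. At this level, and between these two complexes, the step releases less energy than the forecaster expected. And how high is the climb? The calculation shows a 4.1 kcal/mol barrier: the blind forecast of 3.0 kcal/mol for the barrier was 1.1 kcal/mol too low. The start is one located arrangement of the partners, in one conformer, which need not be the lowest.

Take the proton H9. The reactants have N9-H9 of length 1.05 Å in the path's first minimum. The saddle point shows N9-H9 at 1.36 Å at the saddle point. On the other side of that proton the optimised structure has O5-H9 of length 1.15 Å at the saddle: the guess of 1.12 Å for O5-H9 ended up 0.03 Å too short. The product has O5-H9 of length 0.99 Å at the path's product end.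

How far have the bonds to H9 changed at the saddle point? GFN2-xTB yielded the bond orders, of Wiberg's kind. The structure has N9-H9 with a bond order of 0.36 at the saddle and O5-H9 with a bond order of 0.51. In the pyridone ring the same structure has O8-C4 with a bond order of 1.40.

What of the other proton, H6? On the ring side the saddle point has H6-O8 measuring 1.53 Å in the transition structure, and the product has H6-O8 at 1.01 Å at the end of the path. The bond orders around this proton are H6-O8 with a bond order of 0.17 in the transition state and N6-H6 with a bond order of 0.71. That leaves the bond to N6 itself. The reactants have an N6-H6 length of 1.04 Å at the start of the path. The saddle point has N6-H6 of length 1.09 Å in the transition structure; the forecast of 1.22 Å for N6-H6 was 0.13 Å too long. The potential imitates ωB97M-V with def2-TZVPD. The energy of the saddle point was lowered by three tenths of a kcal/mol, to match DFT on like steps. The electronic energies hold no zero-point energy, and a hydrogen moves in this step.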